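`Cl[C:7]([O:4][CH2:1][C:9]#[CH:3])=[CH2:6]`

Start with what sits where. C7 carries a chlorine and the oxygen O4, and it is double-bonded to the terminal methylene C6. On its other side O4 holds the methylene C1, and C1 is attached to the alkyne carbon C9. C3 is the terminal alkyne carbon and bears one hydrogen. The step as drawn is `Cl[C:7]([O:4][CH2:1][C:9]#[CH:3])=[CH2:6]>>Cl[C:7](=[O:4])[CH2:6][CH:3]=[C:9]=[CH2:1]`.

As drawn, from left to right, this step is a propargyl Claisen-type [3,3]-sigmatropic rearrangement to an allene.

C6-C3 forms and O4-C1 breaks. C7-O4 rises to a double bond, C1-C9 rises to a double bond, C3-C9 drops from a triple to a double bond, and C6-C7 drops to a single bond. The reacting atoms C6, C7, O4, C1, C9 and C3 form a ring of six atoms at the transition state.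

The forecaster reasoned that a thermal shift around this ring would pass one transition state with no intermediate, so the path should run in one stage. It reasoned that the chlorine and the strong carbon-oxygen double bond of the acyl chloride would lower the barrier a little from that of a simple unactivated ether. The forecaster argued that the linear alkyne would give some of this back as it bends toward the allene. The forecaster expected O4-C1 to change before C6-C3. The developing carbonyl and the chlorine should assist that break, and C3 would take up allene geometry only later. The forecaster concluded that the transition state would be central.

What follows is electronic energy at B3LYP-D3(BJ)/def2-SVP in the gas phase wherever nothing else is named, with each barrier counted from the minimum at the reactant end of the path. By bond order is meant the Wiberg bond order in the IAO basis.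

For C6-C3 and O4-C1, at 25% of the stretch of the path in which the bonds change the electronic energy at B3LYP-D3(BJ)/def2-SVP in the gas phase is 18.4 kcal/mol above the minimum at the reactant end of the path, with C6-C3 at 2.41 Å (bond order 0.16), O4-C1 at 1.64 Å (0.70).

Where does the transition state lie? The transition state lies at 37% of the stretch of the path in which the bonds change. The blind forecast that the transition state would be central does not hold: judged by how far the bond changes have come at the transition state, 35% on average (under 40% early, over 60% late), the transition state is early; the per cent of the stretch says where it lies on the way, which is another measure.

How high is the pass? The calculation gives a barrier in electronic energy above the minimum at the reactant end of the path at ωB97M-V/def2-TZVP//B3LYP-D3(BJ)/def2-SVP in the gas phase that comes to 24.8 kcal/mol. Next to it stands a barrier in electronic energy above the minimum at the reactant end of the path at B3LYP-D3(BJ)/def2-SVP in the gas phase that comes to 20.5 kcal/mol. The blind forecast of 29.0 kcal/mol for the barrier in electronic energy above the minimum at the reactant end of the path at B3LYP-D3(BJ)/def2-SVP in the gas phase was 8.5 kcal/mol too high.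

The blind forecast that the path would run in one stage holds: the path runs in one stage. As to the sequence, the forecast that O4-C1 would change before C6-C3 along the path has the numbers leaning for it: they put O4-C1 ahead, though not by enough on every measure for a firm call.

Turning again to C6-C3 and O4-C1, at 49% of the stretch of the path in which the bonds change the electronic energy at B3LYP-D3(BJ)/def2-SVP in the gas phase is 18.0 kcal/mol above the minimum at the reactant end of the path, with C6-C3 at 2.17 Å (bond order 0.45), O4-C1 at 1.91 Å (0.36).

The point at 49% of that stretch is not the path's end: its energy stands 53.9 kcal/mol above the minimum at the product end of the path. The step as a whole has a reaction energy in electronic energy between the minima at the two ends of the path at B3LYP-D3(BJ)/def2-SVP in the gas phase that comes to -35.9 kcal/mol.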